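In `CC(C)O[C:6](=[O:5])[CH:1]=[C:4]=[O:7].FC(F)(F)[C:8]#[CH:2]>>CC(C)O[c:6]1[o:5][c:8](C(F)(F)F)[cH:2][c:4](=[O:7])[cH:1]1`, which bonds have to be made and which broken, and what does the step come to in the end?

The step drawn here, read from left to right, is a [4+2] cycloaddition of an alpha-oxoketene with an alkyne to a 4H-pyran-4-one.

Two bonds have to be made, O5-C8 and C4-C2, and you can find both by matching the labels across the arrow. No pair of atoms bonded on the left comes apart on the right, which means that no bond is broken outright; what gives way is the multiplicity of some bonds that remain.

Take the left side one molecule at a time. The alpha-oxoketene `CC(C)O[C:6](=[O:5])[CH:1]=[C:4]=[O:7]` is an open chain with two reacting ends: O5, the carbonyl oxygen of its isopropyl ester group, and C4, the central carbon of its ketene unit. The alkyne `[CH:2]#[C:8]C(F)(F)F` offers two carbons to those ends: C8 carries the trifluoromethyl group, and C2 is the terminal carbon with its hydrogen. The new O5-C8 bond ties the ester oxygen to the substituted alkyne carbon, and the new C4-C2 bond ties the ketene carbon to the terminal alkyne carbon.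

On the right stands a single molecule, the product `CC(C)O[c:6]1[cH:1][c:4](=[O:7])[cH:2][c:8](C(F)(F)F)[o:5]1`, which is a six-membered ring. O5 is its ring oxygen, and C4 is its ketone carbon. Read as drawn, O5-C6 drops to a single bond and C1-C4 drops to a single bond. C6-C1 rises to a double bond, and C8-C2 drops from a triple to a double bond.

In this class two molecules become one; for both reaction energies the reactant side's energy is taken off the product side's: a difference between the separate, relaxed molecules of the two sides; everything here is at B3LYP-D3(BJ)/def2-SVP in the gas phase, the geometries and harmonic frequencies too; 298.15 K, every species an ideal gas at 1 atm. A correction of +17.9 kcal/mol leads from this step's reaction energy of -51.8 kcal/mol in electronic energy to -33.9 kcal/mol in free energy. The entropy term alone comes to +14.3 kcal/mol: the product is one molecule where two moved and turned freely, and that motion is now vibration; zero-point energy and thermal enthalpy make up the other +3.6 kcal/mol of the correction. Class aside, over 22,021 computed steps in which two molecules become one, none larger than 28 non-hydrogen atoms, the median of the corrections is +18.1 kcal/mol and four in five fall between +16.1 kcal/mol and +19.7 kcal/mol; so a step of no known class is estimated by its electronic reaction energy plus 18.1 kcal/mol, with 2.0 kcal/mol as the margin. The margin is too narrow for some kinds of joining, though, whose correction is only about 15 kcal/mol. +18.8 kcal/mol is the median correction of 277 counted steps of this one class; four in five of them lie from +17.5 kcal/mol to +20.1 kcal/mol; this step's own correction lies inside that range. For a further step of the class: add 18.8 kcal/mol to its electronic reaction energy to obtain the one in free energy; margin 1.3 kcal/mol, as far as that range reaches from the median; the margins told here describe the correction's spread, not the reaction energy's accuracy. The coarser rule, worked on this step, gives -33.7 kcal/mol where the calculation has -33.9 kcal/mol: 0.2 kcal/mol apart, inside the coarser rule's margin of 2.0 kcal/mol. With the class known, -51.8 kcal/mol plus 18.8 kcal/mol comes to -33.0 kcal/mol, which leaves 0.9 kcal/mol to the computed -33.9 kcal/mol, inside the class's margin of 1.3 kcal/mol; the nearer estimate is the coarser one.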